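Groups at the reacting atoms first, straight off the drawing: `C[C:8]([CH3:10])=[C:9](C)[CH-:1][N+:3]#[C:4]CC#N>>C[C:8](=[CH2:10])/[C:9](C)=[CH:1]\[N:3]=[CH:4]\CC#N`. The step drawn here, read from left to right, is a [1,6] shift of hydrogen from a methyl group, cis to the dipole on the far carbon of the vinyl group, to the nitrile carbon of a C-vinyl nitrile ylide, giving a 2-azatriene. C10 is a methyl carbon on C8, which also carries a second methyl group and a double bond to C9. C9 bears a methyl group of its own and is joined to C1, a carbon with one hydrogen and the formal negative charge. C1 is bonded to N3, which has the formal positive charge and a triple bond to C4. C4 has no hydrogen in the reactant; its other substituent is a cyanomethyl group, a methylene carrying the cyano group. The H10-C10 bond breaks and the H10-C4 bond forms. C10-C8 rises to a double bond, C8-C9 drops to a single bond, and C9-C1 rises to a double bond. The product carries no formal charges: C10 is a terminal methylene, and C4 now bears the former H10, the cyanomethyl group and a double bond to N3. Electronic energies in the gas phase, barriers from the reactant at its lowest located minimum; both levels on geometries from B3LYP-D3(BJ)/def2-SVP. This step's barrier reads 15.1 kcal/mol at B3LYP/def2-SVP and 13.9 kcal/mol at B3LYP-D3(BJ)/def2-SVP, a move by -1.2 kcal/mol. Computed alike, 166 steps of its class show a median move of -1.9 kcal/mol; eight of ten of those steps lie between -3.2 kcal/mol and -0.7 kcal/mol: this step lies inside that span. The class's median added to the barrier at B3LYP/def2-SVP estimates the barrier at B3LYP-D3(BJ)/def2-SVP for a next step computed alike, 1.3 kcal/mol being the allowance: no fewer than eight of ten counted steps lay within the allowance. By themselves this step's two barriers differ by 1.2 kcal/mol; with the median added the sum reads 13.2 kcal/mol and misses by 0.7 kcal/mol: within the allowance. This step does not belong to the 166 steps counted.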